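How far along its path does the saddle point of this step lie, and does the step stand with the others of its class?

Let us begin with what the drawing puts on and next to the reacting atoms: `C[C@H:6]([C:8](C1CC1)=[O:5])[Si:4](C)(C)C>>C/[CH:6]=[C:8](/C1CC1)[O:5][Si:4](C)(C)C`. On the left stands `C[C@H:6]([C:8](=[O:5])C1CC1)[Si:4](C)(C)C`, a ketone. Its carbonyl carbon is C8, double-bonded to O5. C8 carries a cyclopropyl group, and its other neighbour is C6. C6 bears a methyl group, one hydrogen and the silicon atom Si4, and the drawing gives C6 a defined configuration. Si4 carries three methyl groups in addition to C6: this is a trimethylsilyl group. On the right stands `C/[CH:6]=[C:8](\[O:5][Si:4](C)(C)C)C1CC1`, a silyl enol ether. Here Si4 sits on O5 and keeps its three methyl groups. O5 is single-bonded to C8, C8 still carries the cyclopropyl group, and C6 is double-bonded to C8, with its methyl group and its one hydrogen still in place. C6 is a stereocentre on the left and a carbon of the double bond on the right.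

The step drawn here, read from left to right, is a 1,3-shift of a silyl group from carbon to oxygen.

Now take the step bond by bond. Four bonds change, and they all lie among the same four atoms: Si4, O5, C6 and C8. Si4-O5 forms. Si4-C6 breaks. C6-C8 rises to a double bond. C8-O5 drops to a single bond. The silyl group is the one group that changes its partner: it leaves C6 and arrives on O5, across the chain of C6, C8 and O5. The three methyl groups on Si4, the methyl group on C6 and the cyclopropyl group on C8 keep their bonds from one end of the step to the other. One molecule goes in and one molecule comes out, and the two are isomers. The bond that forms and the bond that breaks both belong to Si4, one to O5 and one to C6, and these two are the bonds to watch along the path.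

At B3LYP-D3(BJ)/def2-SVP in the gas phase: electronic energies, counted from the minimum at the reactant end of the path; a bond's progress is the share made of its change in Wiberg bond order between the path's two ends. 37.4 kcal/mol up to the saddle point, -7.1 kcal/mol from end to end of the path. At the saddle point Si4-O5 measures 1.98 Å (bond order 0.39) and Si4-C6 measures 2.33 Å (bond order 0.35). There the two forming and breaking bonds have come 54% of their way on the mean; in its class, 56 steps computed alike, the median is 54% and eight of ten lie between 52% and 55%: this step lies at that median. Up to a reaction energy of -7.7 kcal/mol, their median, these steps make up the more downhill half, with saddle points at a median of 54%; the other half at 54%: within a point of each other: in this class the two halves do not part; this step is of the less downhill half. Three classes computed alike, in the order of their median reaction energies, each with that median and with the median of how far the bonds have come at its saddle points: a Curtius rearrangement, 205 steps: -47.6 kcal/mol, 34%; this step's class, 56 steps: -7.7 kcal/mol, 54%; a Cope rearrangement, 509 steps: -2.0 kcal/mol, 49%. In this step's class the bonds have come within 2 points of the class's median in eight of ten or more of the steps: so much to allow for on a next step of the class. At the more reliable ωB97M-V/def2-TZVP the median reaction energy for the Curtius rearrangement would be about -56 kcal/mol in place of -47.6 kcal/mol.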